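`[CH3:5][CH2:9][CH:8]=[O:7]`

Five atoms make up the ring in which the bonds change at the saddle point: H5, C5, O7, C8 and C9. In the starting aldehyde `[CH3:5][CH2:9][CH:8]=[O:7]` the chain runs from the methyl carbon C5 through the methylene carbon C9 to the carbonyl carbon C8, which carries O7.

What has to happen to reach `[CH3:9][CH2:5][O+:7]=[CH-:8]`? C5-H5 breaks and C9-H5 forms, so the hydrogen moves over to the neighbouring carbon. C9-C8 breaks and C5-O7 forms, so the two-carbon unit leaves the carbonyl carbon and ends up attached to oxygen through C5. As drawn, the product bears a positive formal charge on O7 and a negative one on C8, and C8 keeps only one hydrogen and its link to O7.

How is the height of this step to be counted, and where do the geometries come from? The convention is this: barriers are counted from the minimum at the reactant end of the path; unless something else is named they are given in electronic energy, in the gas phase, at B3LYP-D3(BJ)/def2-SVP. The saddle point and the minima on both sides were optimised there; every other level is a single point on those structures.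

How high is the climb at the geometry's own level? The calculation gives a 115.0 kcal/mol barrier in electronic energy above the minimum at the reactant end of the path at B3LYP-D3(BJ)/def2-SVP in the gas phase.

What does the same functional give when its dispersion term is left out? For the rearrangement the calculation then yields a 115.2 kcal/mol barrier in electronic energy above the minimum at the reactant end of the path at B3LYP/def2-SVP//B3LYP-D3(BJ)/def2-SVP in the gas phase.

And with the other functional and the other basis set? There the calculation gives a 117.8 kcal/mol barrier in electronic energy above the minimum at the reactant end of the path at ωB97M-V/def2-TZVP//B3LYP-D3(BJ)/def2-SVP in the gas phase.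

Where does the product end of the path lie? At the geometry's own level the calculation gives a reaction energy of 68.4 kcal/mol in electronic energy between the minima at the two ends of the path at B3LYP-D3(BJ)/def2-SVP in the gas phase. Taking the other two levels in the order used above, the calculation gives a reaction energy of 68.2 kcal/mol in electronic energy between the minima at the two ends of the path at B3LYP/def2-SVP//B3LYP-D3(BJ)/def2-SVP in the gas phase, and then a reaction energy of 65.7 kcal/mol in electronic energy between the minima at the two ends of the path at ωB97M-V/def2-TZVP//B3LYP-D3(BJ)/def2-SVP in the gas phase.

How much does the barrier move against the geometry's own level? According to the calculation, going from B3LYP-D3(BJ)/def2-SVP to B3LYP/def2-SVP//B3LYP-D3(BJ)/def2-SVP, in electronic energy in the gas phase, moves the barrier, counted from the minimum at the reactant end of the path, by 0.1 kcal/mol, which counts as about the same. For the remaining level, going from B3LYP-D3(BJ)/def2-SVP to ωB97M-V/def2-TZVP//B3LYP-D3(BJ)/def2-SVP, in electronic energy in the gas phase, raises the barrier, counted from the minimum at the reactant end of the path, by 2.7 kcal/mol.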